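`CC(=O)[C:3](C)=[N+:1]=[N-:4].COC(=O)C[C:9]#[C:7]C`

Start with the diazo partner, `CC(=O)[C:3](C)=[N+:1]=[N-:4]`, the same in all four members. Its carbon C3 carries a methyl group and an acetyl group, and C3 is joined to N1, which is joined to the end nitrogen N4. The other partner is an internal alkyne with a methyl group on C7 and the varying group on C9. For the (methoxycarbonyl)methyl member that alkyne is `CC#CCC(=O)OC`, and the reaction as drawn is `CC(=O)[C:3](C)=[N+:1]=[N-:4].COC(=O)C[C:9]#[C:7]C>>COC(=O)C[C:9]1=[C:7](C)[N:4]=[N:1][C@:3]1(C)C(C)=O`.

Two bonds form in every member, C3-C9 and N4-C7. The reacting atoms form a ring of five atoms at the transition state. C3-N1 drops to a single bond, and the triple bond C9-C7 is drawn as a double bond in the product. C3 ends up carrying its methyl group, its acetyl group, N1 and C9.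

So the only thing I change from member to member is what hangs on C9, right at one of the new bonds. The four groups fall into two pairs. Two are saturated chains, each joined to C9 through a methylene carbon. In `C[C:7]#[C:9]CC(=O)OC` that methylene carbon holds the carbonyl carbon of a methyl ester. In `C[C:7]#[C:9]COC(C)=O`, the acetoxymethyl member, it holds the ester oxygen of an acetate. The other two are pyridine rings joined directly to C9. In `C[C:7]#[C:9]c1ccccn1`, the 2-pyridyl member, the ring nitrogen stands next to the carbon attached to C9. In `CC#Cc1cccnc1`, the 3-pyridyl member, one ring carbon lies between them.

From the structures one would expect the group on C9 to decide the ranking. The forecaster reasoned that the acetyl group would pull electron density out of the diazo unit. It reasoned that the barrier would then depend on how well the alkyne could lower its empty orbital and carry the partial charges at C7 and C9. The forecaster expected that a ring in conjugation with the triple bond would do this job better than any chain. It argued that the 2-pyridyl ring would be the stronger acceptor of the two rings, and that its member should have the lowest barrier. It thought that the 3-pyridyl member would come next. The two chains should act only inductively. The forecaster reasoned that the oxygen in the acetoxymethyl group would pull harder at short range than the more distant carbonyl oxygen of the other chain. It expected that the (methoxycarbonyl)methyl member would have the highest barrier of the four.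

Now the barriers. Here the level is ωB97M-V/def2-TZVP//B3LYP-D3(BJ)/def2-SVP in the gas phase, energies are told in electronic energy and a barrier is measured from the separated molecules, save where something else is named. The blind forecast that the barriers would rise in the order the 2-pyridyl member, the 3-pyridyl member, the acetoxymethyl member and the (methoxycarbonyl)methyl member does not hold: in rising order of the barrier in electronic energy above the separated molecules at ωB97M-V/def2-TZVP//B3LYP-D3(BJ)/def2-SVP in the gas phase: the (methoxycarbonyl)methyl member, 15.7 kcal/mol, and the acetoxymethyl member, 15.9 kcal/mol, and the 2-pyridyl member, 16.3 kcal/mol, about the same; the 3-pyridyl member, 17.6 kcal/mol. For the whole set the calculation gives a range of 1.9 kcal/mol between the lowest and the highest value of the barrier in electronic energy above the separated molecules at ωB97M-V/def2-TZVP//B3LYP-D3(BJ)/def2-SVP in the gas phase in the series.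

What about the reaction energies of the four ring closures? The calculation puts the ester chain at a reaction energy of -53.5 kcal/mol in electronic energy between the separate, relaxed molecules of the two sides at ωB97M-V/def2-TZVP//B3LYP-D3(BJ)/def2-SVP in the gas phase for the (methoxycarbonyl)methyl member. Next comes a reaction energy of -52.4 kcal/mol in electronic energy between the separate, relaxed molecules of the two sides at ωB97M-V/def2-TZVP//B3LYP-D3(BJ)/def2-SVP in the gas phase for the 2-pyridyl member. Beside these stands a reaction energy of -52.9 kcal/mol in electronic energy between the separate, relaxed molecules of the two sides at ωB97M-V/def2-TZVP//B3LYP-D3(BJ)/def2-SVP in the gas phase for the acetoxymethyl member. The fourth figure is a reaction energy of -49.0 kcal/mol in electronic energy between the separate, relaxed molecules of the two sides at ωB97M-V/def2-TZVP//B3LYP-D3(BJ)/def2-SVP in the gas phase for the 3-pyridyl member.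

How far have the two new bonds come at the transition state? The bond orders are of Wiberg's kind, in the IAO basis and the charges are IAO charges, at B3LYP-D3(BJ)/def2-SVP. The transition state is early in all four members. Begin with the ester chain on C9: C3-C9 has made 29% of its change in bond order at the transition state of the (methoxycarbonyl)methyl member, and N4-C7 has made 28% of its change in bond order. Turn to the ring with its nitrogen next to the attachment carbon: C3-C9 has made 26% of its change in bond order at the transition state of the 2-pyridyl member, and N4-C7 has made 30% of its change in bond order. At the transition state of the 2-pyridyl member, N4-C7 and C3-C9 are about equally far along. The acetate chain is next: C3-C9 has made 28% of its change in bond order at the transition state of the acetoxymethyl member, and N4-C7 has made 27% of its change in bond order. C3-C9 and N4-C7 are about equally far along at the transition state of the acetoxymethyl member. That leaves the remaining ring: C3-C9 has made 25% of its change in bond order at the transition state of the 3-pyridyl member, and N4-C7 has made 31% of its change in bond order.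

The last thing to look at is the distances across the two new bonds. In rising order of the length of N4-C7 at the transition state: the 3-pyridyl member, 2.11 Å, and the 2-pyridyl member, 2.13 Å, about the same; the (methoxycarbonyl)methyl member, 2.18 Å, and the acetoxymethyl member, 2.19 Å, about the same. On the carbon side, the optimised structures have a C3-C9 distance of 2.30 Å at the transition state of the (methoxycarbonyl)methyl member and a C3-C9 distance of 2.32 Å at the transition state of the 2-pyridyl member. The other two members have a C3-C9 distance of 2.29 Å at the transition state of the acetoxymethyl member and a C3-C9 distance of 2.34 Å at the transition state of the 3-pyridyl member.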